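Start with what sits on the reacting atoms. The azide `N#CC[N:6]=[N+:2]=[N-:1]` carries a cyanomethyl group on N6, the substituted nitrogen of the three; N2 is the middle nitrogen with the formal positive charge, and N1 is the free end with the formal negative charge. The alkene `CC(C)O[CH:5]=[CH2:3]` is a vinyl ether: C5 bears the isopropoxy oxygen and one hydrogen, while C3 is a plain methylene end. The product `CC(C)O[C@@H:5]1[N:1]=[N:2][N:6](CC#N)[CH2:3]1` is a ring built from N1, N2, N6, C3 and C5, with the isopropoxy group still on C5 and the cyanomethyl group still on N6.

Reading reactants against product, two bonds form. N6-C3 forms between the substituted nitrogen and the methylene carbon. N1-C5 forms between the terminal nitrogen and the carbon that carries the oxygen. C3-C5 drops to a single bond, and N6-N2 drops to a single bond as well. The reacting atoms form a five-membered ring at the saddle point.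

That leaves several open questions. How high is the climb? Where on the way does the top lie? Do the two new bonds change together or one after the other? Is there any stop on the way?

Two conventions are needed for what comes next: bond orders are Wiberg bond orders in the IAO basis, and what follows is electronic energy at B3LYP-D3(BJ)/def2-SVP in the gas phase wherever nothing else is named, with each barrier counted from the complex of the two partners.

Now walk the path from the reactant end. The things to watch are the two gaps, from nitrogen to carbon on each side of the closing ring. On the way up, at 26% of the stretch of the path in which the bonds change the electronic energy at B3LYP-D3(BJ)/def2-SVP in the gas phase is 19.5 kcal/mol above the complex of the two partners, with N6-C3 at 2.28 Å (bond order 0.19), N1-C5 at 2.38 Å (0.17).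

Where does the top lie? In the calculation, the transition state lies at 41% of the stretch of the path in which the bonds change. Judged by how far the bond changes have come, the transition state is early. As for the two new bonds there, at the transition state, N6-C3 and N1-C5 are about equally far along.

Beyond the top, the same two distances are the ones to keep an eye on, along with the energy against the starting complex. On the product side, at 74% of the stretch of the path in which the bonds change the electronic energy at B3LYP-D3(BJ)/def2-SVP in the gas phase is 6.0 kcal/mol above the complex of the two partners, with N6-C3 at 1.75 Å (bond order 0.78), N1-C5 at 1.91 Å (0.68).

The midpoint of each new bond can be located too: N6-C3 is half changed at 51% of the stretch of the path in which the bonds change, and N1-C5 is half changed at 54% of that stretch.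

Is there a resting point anywhere between the two ends? According to the computed profile, the path has a single stage.

That leaves the height of the climb. The optimised saddle point stands for a barrier of 21.6 kcal/mol in electronic energy above the complex of the two partners at B3LYP-D3(BJ)/def2-SVP in the gas phase. Right beside it the calculation places a barrier of 26.4 kcal/mol in electronic energy above the complex of the two partners at ωB97M-V/def2-TZVP//B3LYP-D3(BJ)/def2-SVP in the gas phase.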